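I start with the reaction as drawn: `C[C@@H]1CCc2ccc(Cl)c(Cl)c2C[N@H+:9]1[C@@:3](Oc1ccccc1)(OC(C)(C)C)[O-:5].[c:1]1(cccc[nH:8]1)=[O:10]>>c1c2c(c(Cl)c(Cl)c1)C[N:9]([C@@:3](OC(C)(C)C)([OH:5])Oc1ccccc1)[C@H](C)CC2.[OH:10][c:1]1cccc[n:8]1`. The forecaster pictured N8 giving H8 to O5 while O10 took H9 from N9. I check that against the drawing. In the substrate, N9 bears H9 and a formal positive charge. C3 bears O5, which carries a formal negative charge, and C3 also bears the phenoxy and tert-butoxy groups. In the pyridone, N8 bears H8 and O10 sits on C1. O5-H8 and H9-O10 form. N9-H9 and N8-H8 break. In the products the former H8 sits on O5 and the former H9 sits on O10. So each partner gives one proton and takes one. That much is certain from the drawing alone.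

I set down the rest of the forecaster's reasoning now, before any number. The energy comes first. The forecaster reasoned that in the gas phase an alkoxide right beside an ammonium centre was very unstable. Neutralising it should release a great deal of energy even after the cost of the tautomer change. The forecaster concluded that so strongly downhill a step should have a small barrier.

Now the two protons. The forecaster reasoned that the alkoxide was by far the strongest base present. It expected N8-H8 to be clearly stretched beyond its normal length. It thought the carbonyl oxygen would become a good base only as the pyridone gained anionic character. H9 should therefore be the less advanced proton. The forecaster judged the ammonium proton acidic and its contact with O10 tight. So H9-O10 should be short at the transition state and should stay longer than a normal hydroxyl bond.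

I turn to the calculation. In kind, the step is a proton relay by way of 2-pyridone that turns a zwitterionic tetrahedral adduct into the neutral one. Energies come next: gas-phase electronic energy is meant, measured from the reactant-side minimum; in that minimum the molecules lie together as one complex. The origin of both energies and geometries is a neural network potential named OrbMol v2. I compare the two sides of the step, and the calculation gives a 0.5 kcal/mol reaction energy from one end of the path to the other, the products lying together as one complex. At this level, measured from complex to complex, the forecaster's guess of a strongly downhill step does not hold. The saddle point stands at a barrier of 6.3 kcal/mol. The blind forecast of 4.0 kcal/mol for the barrier lies 2.3 kcal/mol under the calculated value. The start is one located arrangement of the partners, in one conformer, which need not be the lowest.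

Now the bonds at the transition state. Wiberg bond orders were computed with GFN2-xTB. Around H9 I read an N9-H9 bond order of 0.70 in the transition structure and an H9-O10 bond order of 0.19. Around H8 I read an O5-H8 bond order of 0.53 and an N8-H8 bond order of 0.33. The carbon-oxygen bonds at the two oxygens carry a C3-O5 bond order of 1.13 and an O10-C1 bond order of 1.38.

Lengths come next, with H9 in view. I note N9-H9 at 1.04 Å at the path's start and N9-H9 at 1.10 Å in the transition state. For the bond to O10 I write down H9-O10 at 1.00 Å at the path's end. Beside it I set H9-O10 at 1.48 Å in the transition state. The guess of 1.35 Å for H9-O10 is 0.13 Å shorter than the calculated value. H9-O10 in the transition structure, 1.48 Å, is longer than O5-H8, 1.14 Å. For O5 I add O5-H8 at 0.99 Å at the path's end. That leaves the bond to N8. I note N8-H8 measuring 1.04 Å at the start of the path and N8-H8 at 1.38 Å at the saddle point. The guess of 1.30 Å for N8-H8 is 0.08 Å shorter than the calculated value. The potential was built to copy ωB97M-V with def2-TZVPD. A fit to DFT on steps of this kind lowered the energy of the saddle point by three tenths of a kcal/mol. Zero-point energy is left out of the electronic energies, while a hydrogen moves in this step.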